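What does "the barrier" of this step mean: `O[C@@H]1C[C@]2([N:3]3CCCC3)C[C@H]([C@H]1[C@H](c1ccccc1)C2)c1ccccc1.[CH3:2][Br:1]>>C1[C@]2(C[C@H]([C@@H]([C@@H]1c1ccccc1)[C@@H](C2)O)c1ccccc1)[N+:3]1([CH3:2])CCCC1.[Br-:1]`?

N3 carries the two methylene carbons of the pyrrolidine ring and a bridgehead carbon of the bicyclic framework, and that bridgehead bears no hydrogen. The hydroxyl group and the two phenyl groups stand on ring carbons of the framework, each one methylene group removed from that bridgehead. C2 is the methyl carbon of the bromomethane and carries three hydrogens and Br1. In the product N3 carries C2 and a positive formal charge, and Br1 stands alone as bromide. So N3-C2 forms and C2-Br1 breaks. The step is a displacement of halide from an alkyl halide by a tertiary amine.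

How high is the saddle point of this step? Which kind of energy stands behind that height, and from where is it counted?

OrbMol v2 (a neural network potential) gave both geometries and energies. For this step, gas-phase electronic energy is meant, measured from the isolated molecules, where nothing else is named. The bare electronic energy gives the step a barrier of 21.9 kcal/mol, in electronic energy, above the isolated molecules. The path was followed from a single initial conformer.

What becomes of this number when the kind of energy changes? In the treatment of low modes after Grimme, the entropy of each vibration lies between that of a harmonic oscillator and that of a free rotor, the softer the vibration the closer to the rotor, while zero-point energy and enthalpy stay harmonic. The barrier counted from the separated molecules goes up by 13.8 kcal/mol once free energy (low modes after Grimme, 298 K, 1 atm) is used instead of electronic energy. Free energy gives the step a barrier of 35.7 kcal/mol, in free energy, above the isolated molecules.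

From where is the barrier counted? In electronic energy the same saddle point has a barrier of 25.6 kcal/mol, in electronic energy, above the two partners' complex. Counting from the complex of both partners instead of the separated molecules adds 3.7 kcal/mol to the electronic barrier. In free energy the same saddle point has a barrier of 28.6 kcal/mol, in free energy, above the complex of the two partners. The potential was trained to match ωB97M-V/def2-TZVPD.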